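Both reactions run on one skeleton, drawn here with its labels: `COC(=O)c1ccc([C:3]#[N+:1][CH-:2][C:9](C)=[CH2:7])cc1>>COC(=O)c1ccc([C:3]2=[N:1][CH:2]=[C:9](C)[CH2:7]2)cc1` and `C[C:9](=[CH2:7])[CH-:2][N+:1]#[C:3]C1OCCO1>>C[C:9]1=[CH:2][N:1]=[C:3](C2OCCO2)[CH2:7]1`. In each reactant a chain runs from C3 through N1, C2 and C9 to C7. C3 is triply bonded to N1, which bears a formal positive charge, and C2 bears a formal negative charge. C9 carries a methyl group and a double bond to the methylene end, C7.

What happens to this chain as drawn? Its two ends join: C3-C7 forms. C2-C9 rises to a double bond, and C9-C7 drops to a single bond. C3-N1 is drawn triple on the left and double on the right. The formal charges are gone from the drawn product, which holds a five-membered ring with one nitrogen in it.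

What differs between the two reactions? Only the group on C3. One member carries a 4-(methoxycarbonyl)phenyl group there, the other a 1,3-dioxolan-2-yl group. Each is bonded through a ring carbon directly to C3, an atom that gains a bond in this step.

That leaves three questions. What does the change of group do to the barrier? What do the two transition states look like? Where does each step end?

Take the barrier. Here energies are given in electronic energy at ωB97M-V/def2-TZVP//B3LYP-D3(BJ)/def2-SVP in the gas phase and a barrier is counted from the reactant at its lowest located minimum, unless something else is named. In the calculation, going from the 4-(methoxycarbonyl)phenyl member to the 1,3-dioxolan-2-yl member raises the barrier in electronic energy above the reactant at its lowest located minimum at ωB97M-V/def2-TZVP//B3LYP-D3(BJ)/def2-SVP in the gas phase by 3.3 kcal/mol, from 10.4 kcal/mol to 13.7 kcal/mol.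

Now the transition states. The group stands on C3, and the bond that C3 gains is C3-C7. How long is that bond at the saddle point of each member? In the optimised structures, C3-C7 at the transition state of the 4-(methoxycarbonyl)phenyl member, 2.45 Å, and that bond at the transition state of the 1,3-dioxolan-2-yl member, 2.46 Å, are about the same.

How far along the path does each saddle point lie? Here the bond orders are of Wiberg's kind, in the IAO basis, at B3LYP-D3(BJ)/def2-SVP, and in the calculation the transition state is early in both members.

Where does each step end? Both members arrive at the ring drawn above, with the group still on C3. Computed for the two products, the reaction energy in electronic energy between the reactant and the product, each at its lowest located minimum at ωB97M-V/def2-TZVP//B3LYP-D3(BJ)/def2-SVP in the gas phase for the 1,3-dioxolan-2-yl member, -47.4 kcal/mol, is higher than that for the 4-(methoxycarbonyl)phenyl member, -51.0 kcal/mol.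

The two members also have a second pair of barriers in the calculation, taken at the level of the geometries: the barrier in electronic energy above the reactant at its lowest located minimum at B3LYP-D3(BJ)/def2-SVP in the gas phase for the 1,3-dioxolan-2-yl member, 15.2 kcal/mol, is higher than that for the 4-(methoxycarbonyl)phenyl member, 12.6 kcal/mol.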